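How much of the new ring already exists when these two molecules reach the saddle point? Let us put the step on the board: `CC[C:8]#[N+:7][O-:5].CCS(=O)(=O)[C:9]#[N:6]>>CCS(=O)(=O)[c:9]1[o:5][n:7][c:8](CC)[n:6]1`. The step drawn here, read from left to right, is a 1,3-dipolar cycloaddition of a nitrile oxide to a cyano group. Reading the labels, partner A is `CC[C:8]#[N+:7][O-:5]`, which bears O5, N7 and C8, and partner B is `CCS(=O)(=O)[C:9]#[N:6]`, which bears N6 and C9.

Now we go through the drawing. An ethyl group sits on C8, and an ethylsulfonyl group is joined through its sulfur to C9. Both groups stay in place in the product. Partner A brings the chain of C8, N7 and O5, with a triple bond between C8 and N7. Partner B brings the triple bond between C9 and N6. C8-N6 forms and O5-C9 forms, so a ring of five atoms closes: O5, N7, C8, N6, C9. Every atom of both partners ends up in the product.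

What separates the reacting ends at the transition state? The optimised structure has C8-N6 at 2.07 Å and O5-C9 at 2.18 Å at the transition state. Against these stand C8-N6 measuring 1.39 Å at the product end of the path and O5-C9 measuring 1.34 Å.

Distances alone leave us short of a measure of bonding, so we bring in a second scale. Bond orders are Wiberg bond orders in the IAO basis and charges are IAO charges, at B3LYP-D3(BJ)/def2-SVP. How much of each new bond is present at the transition state? C8-N6 stands at 24% of its change in bond order at the transition state, and O5-C9 stands at 21% of its change in bond order. At the transition state, C8-N6 and O5-C9 are about equally far along. The two forming bonds have made 22% of their change in bond order on average at the transition state, and the saddle point is early.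

What do the bonds that the partners bring look like at this point? We find a bond order of 2.16 for C8-N7 at the transition state, a bond order of 2.60 for N6-C9 and a bond order of 1.32 for N7-O5. Does anything stand between the two partners and the product along the way? In the calculation, the path runs in one stage.

Now we turn to the energies. What follows is free energy (low modes after Grimme, 1 M) at B3LYP-D3(BJ)/def2-TZVP on geometries from B3LYP-D3(BJ)/def2-SVP in the gas phase, with each barrier counted from the complex of the two partners, wherever nothing else is named. How high is the climb? The calculation gives a 16.8 kcal/mol barrier at B3LYP-D3(BJ)/def2-TZVP//B3LYP-D3(BJ)/def2-SVP in the gas phase, in free energy (low modes after Grimme, 1 M), above the complex of the two partners.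

Which partner pays for bending into shape? The electronic distortion energy of partner A at B3LYP-D3(BJ)/def2-SVP in the gas phase, 20.5 kcal/mol, is larger than that of partner B, 3.7 kcal/mol.

And where does the step end? The path closes with a reaction energy of -38.6 kcal/mol at B3LYP-D3(BJ)/def2-TZVP//B3LYP-D3(BJ)/def2-SVP in the gas phase, in free energy (low modes after Grimme, 1 M), between the minima at the two ends of the path.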